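Which bonds change, between which atoms, in the step `COC(OC)/[C:2]([CH:7](OC)OC)=[O+:5]/[O-:1]>>COC(OC)[C:2](=[C:7](OC)OC)[O:5][OH:1]`, and what does the calculation give for its barrier? The bond H7-O1 has to be made and the bond H7-C7 has to be broken. The step drawn here, read from left to right, is a 1,4-shift of a hydrogen from the syn alkyl group of a carbonyl oxide to its end oxygen. The reactant is a carbonyl oxide: C2 is doubly bonded to O5, and O5 is singly bonded to the end oxygen O1. As drawn, O5 carries the formal positive charge and O1 the formal negative charge. O1 has one bond, to O5, and bears no hydrogen. C2 bears two carbon substituents, C7 and a dimethoxymethyl group. C7 bears two methoxy groups and H7, which is the one hydrogen on that carbon. The four methoxy groups of the molecule stand in pairs, two on C7 and two on the carbon of the dimethoxymethyl group. In the same step, C7-C2 rises to a double bond and C2-O5 drops to a single bond. The product is an uncharged hydroperoxide: O1 now bears the former H7, C2 bears the hydroperoxy group through O5, and C7 bears its two methoxy groups and no hydrogen. The two barriers are taken from the reactant at its lowest located minimum; one level serves throughout, B3LYP-D3(BJ)/def2-SVP, for geometries and harmonic frequencies too; free energies are for an ideal gas at 1 atm, 298.15 K; in this class one molecule passes through the saddle point. To reach a free energy of activation the electronic barrier is corrected for zero-point energy, for thermal enthalpy and, through minus the temperature times its change, for entropy. A correction of -3.0 kcal/mol leads from this step's barrier of 19.6 kcal/mol in electronic energy to 16.6 kcal/mol in free energy. In the 52 steps counted for this class the median correction is -2.5 kcal/mol, four in five from -3.5 kcal/mol to -2.1 kcal/mol; this step's correction lies inside that range. On a further step of the class take 2.5 kcal/mol off the electronic barrier and keep a margin of 1.0 kcal/mol: that held in at least four of five counted steps. What the median correction gives here, 17.1 kcal/mol, misses the computed 16.6 kcal/mol by 0.5 kcal/mol: inside the margin.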